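Look at the drawing with me and find the bonds that change. The reactant is `N[c:8]1[c:1](N)[c:7](O)[nH][cH:2]1`, a ring of five atoms as drawn: C8, C1, C7, the nitrogen that carries a hydrogen, and C2. C8 and C1 bear an amino group apiece, C7 bears the hydroxyl group, and C2 bears a hydrogen. The product is `N[C:8]1=[C:1](N)[C:7]2(O)N[CH:2]12`. What is new in it? C7-C2 forms, a bond between the two carbons that flank the ring nitrogen. Nothing on the drawing breaks. C7 and C2 were joined through the nitrogen already, so the new bond closes a small ring of C7, C2 and that nitrogen, and on its other side a ring of four carbons: C8, C1, C7 and C2. Which other reactions change the same bonds, and what can they tell you about this one? Keep that question in mind; you will come back to it once the case itself is clear.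

Where do the reacting atoms stand at the top of the path? At the transition state they form a ring of three atoms. As for its place along the path, the saddle point is central.

Now you need an energy, and a convention comes before it: the level is ωB97M-V/def2-TZVP//B3LYP-D3(BJ)/def2-SVP in the gas phase and the energies are given in electronic energy, unless something else is named; a barrier is counted from the minimum at the reactant end of the path. How high is the climb? For this ring closure the calculation finds an 80.6 kcal/mol barrier in electronic energy above the minimum at the reactant end of the path at ωB97M-V/def2-TZVP//B3LYP-D3(BJ)/def2-SVP in the gas phase. And where does the product end up? The two ends of the path are separated by a reaction energy of 61.6 kcal/mol in electronic energy between the minima at the two ends of the path at ωB97M-V/def2-TZVP//B3LYP-D3(BJ)/def2-SVP in the gas phase.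

Back to the opening question. What makes a set of reactions one class with this one?

The members of the class share this much: C7-C2 forms, and C7-C1 and C1-C8 and C8-C2 change their bond order, from one reactant molecule, in the RGD1 data set, computed anew at B3LYP-D3(BJ)/def2-SVP. Nothing else is shared by rule. The numbers of the class are counted over the 37 reactions of this class from the RGD1 data set that we have computed anew, each with a path of our own that joins its two ends.

What does that set offer you as an anchor? Its middle value is a median barrier of the class of 84.2 kcal/mol in electronic energy above the minimum at the reactant end of the path. Toward the bottom of the spread you find a 10th-percentile barrier of the class of 80.1 kcal/mol. The energies of reaction have a middle value too, a median reaction energy of the class of 66.3 kcal/mol in electronic energy.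

How do you turn this into a number for the case in hand, and how did that number do? Here the class card's estimate of 84.4 kcal/mol for the barrier in electronic energy above the minimum at the reactant end of the path at ωB97M-V/def2-TZVP//B3LYP-D3(BJ)/def2-SVP in the gas phase, made without this reaction, came out 3.8 kcal/mol too high. How good is such a card when it is tried on its own set? The test returns a mean absolute error of 6.6 kcal/mol for the card's own estimate of the barrier in electronic energy (the median of the other members), each member left out in turn. Counted another way, for 16% of the members the left-out estimate lies within two kcal/mol of the calculated barrier.

The lengths remain. How far apart are the two carbons when the new bond is being made? Across the set, the saddle points show a median C7-C2 length of 1.88 Å at the transition states of the class and a 10th-percentile C7-C2 length of 1.85 Å. For our reaction, the class card's estimate of 1.88 Å for C7-C2 at the transition state, made without this reaction, came out 0.03 Å too short. The optimised saddle point itself has C7-C2 measuring 1.91 Å at the transition state.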